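In the step `O=[C:1]=[C:5](Cl)Cl.Fc1ccccc1C[C:4]#[CH:2]>>O=[C:1]1[C:5](Cl)(Cl)[C:4](Cc2ccccc2F)=[CH:2]1`, C5 bears two chlorine atoms and is doubly bonded to C1, which in turn is doubly bonded to oxygen. C2 carries a hydrogen atom and is triply bonded to C4, and C4 carries a methylene group leading to a benzene ring with fluorine on the carbon adjacent to that link. The step drawn here, read from left to right, is a [2+2] cycloaddition of a ketene with an alkyne to a cyclobutenone. Partner A is `O=[C:1]=[C:5](Cl)Cl`, which bears C1 and C5, and partner B is `[CH:2]#[C:4]Cc1ccccc1F`, which bears C2 and C4.

Two bonds form, C5-C4 and C1-C2, and each joins a carbon of partner A to a carbon of partner B. The ring of the product has four members. C5-C1 drops to a single bond, and C2-C4, triple in partner B, is a double bond in the product. The drawing leaves several matters open. Do the two new bonds advance in equal measure, or does one of them come on ahead of the other? How far between the two ends of the path does the transition state lie? Which partner gives electrons to the other?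

The saddle point shows lengths of 2.84 Å for C5-C4 and 1.79 Å for C1-C2 at the transition state. The path ends with a C5-C4 distance of 1.52 Å at the product end of the path and a C1-C2 distance of 1.49 Å. The path runs in two stages through a single transition state, with no minimum between them. As for the sequence, along the path C1-C2 changes before C5-C4.

The bond orders are of Wiberg's kind, in the IAO basis and the charges are IAO charges, at B3LYP-D3(BJ)/def2-SVP. The new bonds at the saddle point have a bond order of 0.50 for C1-C2 at the transition state and a bond order of 0.09 for C5-C4. Expressed as progress, C1-C2 has covered 48% of the way to its product bond order, and C5-C4 has covered 9% of the way to its product bond order. The two bonds that the partners bring stand at a bond order of 1.46 for C5-C1 and a bond order of 2.35 for C2-C4. On average the two forming bonds stand at 29% of their change in bond order, and this is an early transition state.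

Now the direction of electron flow, beginning with the frontier orbitals of the separate partners. The gap from the HOMO of partner A to the LUMO of partner B at B3LYP-D3(BJ)/def2-SVP, 5.9 eV, is larger than the gap from the HOMO of partner B to the LUMO of partner A at B3LYP-D3(BJ)/def2-SVP, 4.3 eV. The charges of the saddle point speak to the same question: partner B has given up 0.30 e of charge at the transition state, and partner A has taken up 0.30 e of charge at the transition state. Within partner B, the path opens with -0.02 e on C4 at the reactant end of the path and reaches 0.13 e on C4 at the transition state. Within partner A, 0.42 e on C1 at the reactant end of the path stands beside 0.32 e on C1 at the transition state.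

How high is the climb to this saddle point, and where does the step end? The setting, unless another is named: electronic energy, ωB97M-V/def2-TZVP//B3LYP-D3(BJ)/def2-SVP, the gas phase, with a barrier measured from the complex of the two partners. The calculation gives a barrier of 19.1 kcal/mol above the complex of the two partners, in electronic energy at ωB97M-V/def2-TZVP//B3LYP-D3(BJ)/def2-SVP in the gas phase. The step ends with a reaction energy of -52.2 kcal/mol between the minima at the two ends of the path, in electronic energy at ωB97M-V/def2-TZVP//B3LYP-D3(BJ)/def2-SVP in the gas phase.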